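`[Pd+:6]([c:5]1ccc2[nH]c(C(N)=O)c(S(=O)(=O)c3ccc(F)cc3)c2c1)(<-[P:4](C)(C)C)<-[OH:3][B-:1](O)(O)[c:2]1cccs1`

Across this step the indole, with its carboxamide and its fluorophenyl sulfonyl group, stays on Pd6 through C5, and O3 stays on B1. The step is drawn here: `[Pd+:6]([c:5]1ccc2[nH]c(C(N)=O)c(S(=O)(=O)c3ccc(F)cc3)c2c1)(<-[P:4](C)(C)C)<-[OH:3][B-:1](O)(O)[c:2]1cccs1>>[Pd:6]([c:5]1ccc2[nH]c(C(N)=O)c(S(=O)(=O)c3ccc(F)cc3)c2c1)(<-[P:4](C)(C)C)([c:2]1cccs1)<-[OH:3][B:1](O)O`. What happens here is an aryl transfer from boron to palladium (a transmetalation). Pd6 carries trimethylphosphine through P4. In the starting form Pd6 also holds O3 of the hydroxy borate, and B1 holds the thienyl ring through C2, with O3 and the other hydroxy groups beside it. C2 leaves B1 for Pd6. In the final form the thienyl ring sits on Pd6, and the boric acid stays attached to the metal through O3.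

The forecaster, working from the drawing alone, read the start as a cationic, three-coordinate palladium centre with an open site opposite the strongly donating phosphine, and as a compact ion pair within one molecule, with the thienyl ring already leaning toward that site. The path it pictured ran through a ring made of Pd6, O3, B1 and C2, with the nucleophilic C2 and the pi cloud of the thienyl ring engaging the metal early, and it looked for a modest barrier. The strong donation of the phosphine into the site opposite it was held to oppose the incoming carbon enough to keep that barrier from vanishing, while the electron-withdrawing sulfonyl indole was held to help by making the metal slightly more electrophilic. At the saddle point it placed C2 bridging the two centres, with the new bond to the metal only slightly longer than its final value and the bond to boron moderately stretched as boron began to flatten. The end it judged clearly downhill, since the internal charge separation disappears in the gas phase, a strong bond from metal to aryl forms, and a planar boric acid stays weakly held through O3, though two carbon groups lying cis and the phosphine opposite C2 were thought to limit the gain.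

All of this is for the gas phase, in electronic energy, with barriers taken from the minimum where the step starts. Structures and energies are those of the neural network potential OrbMol v2, which imitates ωB97M-V/def2-TZVPD; only one starting conformer was followed. The calculation gives a barrier of 8.9 kcal/mol and 10.7 kcal/mol for the reverse step. The forecast of 10.0 kcal/mol for the barrier was 1.1 kcal/mol too high. The step ends 1.8 kcal/mol below where it began. The guess for end minus start, -20.0 kcal/mol, lay 18.2 kcal/mol too low.

The account now turns to the ring of Pd6, O3, B1 and C2. Pd6-C2 reads 2.14 Å at the top of the barrier, against 2.30 Å in the starting form and 2.04 Å in the final form. For the forming bond at the saddle point the guess was 2.25 Å, 0.11 Å too long. In the starting form C2-B1 is 1.66 Å, at the top of the barrier 2.01 Å. The guess for the breaking bond at the saddle point, 1.80 Å, lay 0.21 Å too short. In the starting form B1-O3 is 1.54 Å, at the top of the barrier 1.47 Å, in the final form 1.40 Å. Pd6-O3 is 2.13 Å in the starting form and 2.17 Å at the top of the barrier.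

The groups round the metal complete the account. The angle C5-Pd6-C2 goes from 106° in the starting form to 92° at the top of the barrier and to 87° in the final form. At the top of the barrier C2 stands opposite P4, and O3 opposite C5. At the top of the barrier the angle P4-Pd6-C2 is 177°, in the final form 175°. The other arrangement of the groups round palladium was not computed.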